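`[CH:6]#[N+:1][CH2-:9].C[C:3]1=[CH:8]C1>>C[C@@:3]12C[C@@H:8]1[CH2:9][N:1]=[CH:6]2`

`CC[C:6]#[N+:1][CH2-:9].C[C:3]1=[CH:8]C1>>CC[C:6]1=[N:1][CH2:9][C@H:8]2C[C@@:3]12C`

Each of the two reactions drawn here, read from left to right, is a 1,3-dipolar cycloaddition of a nitrile ylide to an alkene.

Same in the hydrogen member and the ethyl member: the alkene, a three-membered carbon ring with one double bond and a methyl group on one of the alkene carbons. In the labels, C3 carries that methyl group and C8 carries a hydrogen. The ylide skeleton is shared too: C6 is triple-bonded to N1, and N1 is joined to the methylene end C9, with the formal plus on N1 and the formal minus on C9. Two bonds form, C6-C3 and C9-C8, and C3-C8 drops to a single bond; nothing is drawn as breaking. The ylide's carbon-nitrogen triple bond is drawn as a double bond in the product. The one change is the group on C6: hydrogen in the hydrogen member, ethyl in the ethyl member. C6 gains a bond, so the group sits directly on a reacting atom. Each product keeps the three-membered ring, fused along one carbon-carbon edge to a new five-membered ring that holds the nitrogen.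

One set of geometries, from B3LYP-D3(BJ)/def2-SVP, serves both levels; a barrier means, for both members, the height above the separated molecules; which barrier is the lower is said only for gaps over 1.0 kcal/mol; the barriers are given in electronic energy, in the gas phase.

At M06-2X/def2-TZVP the calculation gives 5.0 kcal/mol for the hydrogen member and 3.8 kcal/mol for the ethyl member; the gap is 1.2 kcal/mol, and the lower barrier is the ethyl member's.

The hydrogen member's barrier stands at 4.8 kcal/mol and the ethyl member's at 3.5 kcal/mol at ωB97M-V/def2-TZVP: the two lie 1.3 kcal/mol apart, and the ethyl member has the lower barrier.

From M06-2X/def2-TZVP to ωB97M-V/def2-TZVP the hydrogen member's barrier moves by -0.2 kcal/mol and the ethyl member's by -0.3 kcal/mol; the ethyl member's barrier less the hydrogen member's makes a gap of -1.2 kcal/mol before the change and of -1.3 kcal/mol after, a move of 0.1 kcal/mol.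

Over 72 counted pairs, made of 93 reactions of this class, the sizes of the moves have these medians: 0.3 kcal/mol for a barrier, 0.2 kcal/mol for a gap; for eight of ten gaps the move is 0.4 kcal/mol or less; the order that is called at M06-2X/def2-TZVP, in 62 pairs, stands at ωB97M-V/def2-TZVP in 59, is turned round in none and is too close to call in 3; the count takes in this pair too.

When a further pair of the class is taken up, the gap at M06-2X/def2-TZVP stands for the gap at ωB97M-V/def2-TZVP, give or take 0.4 kcal/mol in eight cases of ten; a single barrier moves further, though by less than twice as much: 0.3 kcal/mol in the median against 0.2 kcal/mol; what is counted is what the change of level does to a pair's gap, not the error of either level.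

Here the gap moves by 0.1 kcal/mol, which is within the allowance of 0.4 kcal/mol; the pair's order holds: the ethyl member has the lower barrier at M06-2X/def2-TZVP and at ωB97M-V/def2-TZVP.

How often such an estimate holds was counted on some computed cases of the class; for further cases it may hold less often.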